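Start with the groups, as drawn in `N#CC[C@H:9]1[CH2:4][CH2:1][C:8]1=O>>N#CC[CH:9]=[C:8]=O.[CH2:4]=[CH2:1]`. C8 is the ring carbonyl carbon: it carries the oxygen through a double bond and is bonded to C1 and C9 in the ring. C9 is the one substituted ring carbon, a stereocentre, and it bears one hydrogen and a cyanomethyl group, whose methylene links C9 to the nitrile carbon. That puts the cyano group two bonds away from C9. C4 and C1 are methylenes, each with two hydrogens and no substituent; they are bonded to each other, C4 also to C9 and C1 also to C8. So the ring is four-membered, running C9, C4, C1, C8, and the substituted carbon stands right next to the carbonyl carbon.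

As drawn, from left to right, this step is a [2+2] cycloreversion of a cyclobutanone to a ketene and an alkene.

Two ring bonds break, and they stand opposite each other in the ring: C9-C4 and C1-C8. The remaining two ring bonds stay in place. C9-C8 rises to a double bond, and C4-C1 rises to a double bond. The cyanomethyl group stays on C9 throughout, and the oxygen stays on C8.

New on the right-hand side: C8 now bears the oxygen and C9, each through a double bond, which makes it the central carbon of the ketene. C9 bears its hydrogen and the cyanomethyl group, and its stereocentre is gone. C4 and C1 leave as ethene, each carbon with its two hydrogens.

On geometries from B3LYP-D3(BJ)/def2-SVP throughout: electronic energies in the gas phase, with barriers from the reactant at its lowest located minimum. This step's barrier reads 51.7 kcal/mol at B3LYP-D3(BJ)/def2-SVP and 47.4 kcal/mol at B3LYP-D3(BJ)/def2-TZVP, a move by -4.3 kcal/mol. In its class, 41 steps computed alike, the same change comes to -3.5 kcal/mol in the median and to between -4.3 kcal/mol and -2.9 kcal/mol in eight of ten: this step lies at the lower edge of that span. A next step of this class computed alike: its barrier at B3LYP-D3(BJ)/def2-SVP plus the class's median, give or take 0.8 kcal/mol, is what to expect at B3LYP-D3(BJ)/def2-TZVP: it held in eight of ten or more of these steps. Tried on this step: 48.2 kcal/mol expected, 47.4 kcal/mol found at B3LYP-D3(BJ)/def2-TZVP: off by 0.8 kcal/mol, inside the allowance.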